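The bonds to be made and broken are read from the labelled atoms of `C=[C:6]1[O:4][C:8](=O)[C@@:5]1(C)C(=O)C(F)(F)F>>C=[C:6]=[O:4].C[C:5](C(=O)C(F)(F)F)=[C:8]=O`. As drawn, from left to right, this step is a [2+2] cycloreversion of a 4-alkylidene beta-lactone to two ketenes. The reactant `C=[C:6]1[O:4][C:8](=O)[C@@:5]1(C)C(=O)C(F)(F)F` holds a four-membered ring: C6 is bonded to O4, O4 to C8, C8 to C5, and C5 back to C6. O4 is the ring oxygen, and the other three ring atoms are carbon. C6 carries a methylene group outside the ring through a carbon-carbon double bond, and it bears no hydrogen of its own. C8 is the carbonyl carbon of the lactone: it bears a doubly bonded oxygen in addition to its ring bonds to O4 and C5. C5 is a quaternary stereocentre with four carbon neighbours: C6, C8, a methyl group and a trifluoroacetyl group, whose ketone carbonyl stands directly on C5 and whose other carbon carries three fluorine atoms. Two bonds of the ring break, C5-C6 and C8-O4, and these two share no atom. No bond forms between atoms that were not joined in the reactant. The remaining two ring bonds change in kind: C5-C8 rises to a double bond, and O4-C6 rises to a double bond. The ring is gone, and two molecules stand in its place. In `C=[C:6]=[O:4]`, C6 is the central carbon of the ketene, double-bonded to its methylene group and to O4. In `C[C:5](=[C:8]=O)C(=O)C(F)(F)F`, C8 is the central ketene carbon, double-bonded to C5 and to its carbonyl oxygen, and C5, with three neighbours as drawn, bears the methyl and trifluoroacetyl groups and is no stereocentre. Both barriers count from the reactant at its lowest located minimum, at B3LYP-D3(BJ)/def2-SVP in the gas phase, with geometries and harmonic frequencies of that level; in this class one molecule passes through the saddle point. Zero-point energy is what a molecule's vibrations keep at absolute zero; a barrier takes in its change from starting point to saddle point. This reaction's barrier: 46.1 kcal/mol in electronic energy, 42.8 kcal/mol with zero-point energy; the correction is -3.3 kcal/mol. 55 reactions of the class are counted: their median correction is -2.8 kcal/mol, and four of five run from -3.1 kcal/mol to -2.6 kcal/mol. Taking 2.8 kcal/mol off the electronic barrier of each of these reactions gave the one with zero-point energy to within 0.3 kcal/mol in at least four cases in five: the margin to keep. 46.1 kcal/mol less 2.8 kcal/mol leaves 43.3 kcal/mol; computed: 42.8 kcal/mol; the gap, 0.5 kcal/mol, lies outside the margin.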